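The case is `C[CH2:4][OH:1].Fc1cc(F)cc([C:8](C(F)F)=[O:5])c1>>C[CH:4]=[O:1].Fc1cc(F)cc([C@H:8](C(F)F)[OH:5])c1`. On the left, C4 carries a methyl group and the hydroxyl oxygen O1; H4 is one of the two hydrogens on C4, and H1 is bonded to O1. C8 is the carbonyl carbon of the ketone: besides O5 it bears a difluoromethyl group and a benzene ring with two fluorine atoms. Reading across the arrow, H4-C8 and H1-O5 form, while H4-C4 and O1-H1 break. C4-O1 rises to a double bond and C8-O5 drops to a single bond. The right side thus holds an aldehyde and a secondary alcohol whose stereocentre is C8. The step drawn here, read from left to right, is an uncatalysed transfer of two hydrogens from an alcohol to a carbonyl group.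

The calculation locates this step at B3LYP-D3(BJ)/def2-SVP in the gas phase: the saddle point and the minima on both sides were optimised there, and B3LYP/def2-SVP and ωB97M-V/def2-TZVP enter as single points on those geometries. Three questions remain open for this one saddle point. How high does it lie at each of the three levels? How far does each single point stand from the geometry's own level? And what does the reaction energy come to at each? Unless something else is named, an energy here is an electronic energy at B3LYP-D3(BJ)/def2-SVP in the gas phase and a barrier is counted from the separated molecules.

Take the shifts first, beginning with the single point that shares its basis set with the geometry's own level. From B3LYP-D3(BJ)/def2-SVP to B3LYP/def2-SVP//B3LYP-D3(BJ)/def2-SVP the barrier, counted from the separated molecules, rises by 6.4 kcal/mol; both barriers are in electronic energy in the gas phase. The other single point differs in both functional and basis set. From B3LYP-D3(BJ)/def2-SVP to ωB97M-V/def2-TZVP//B3LYP-D3(BJ)/def2-SVP the barrier, counted from the separated molecules, rises by 8.9 kcal/mol; both barriers are in electronic energy in the gas phase. With both shifts in view, we turn to the barriers themselves: for this saddle point, the barrier in electronic energy above the separated molecules in the gas phase, always with the saddle point and the minima on both sides as optimised at B3LYP-D3(BJ)/def2-SVP, comes to 17.3 kcal/mol at B3LYP-D3(BJ)/def2-SVP, 23.7 kcal/mol at B3LYP/def2-SVP and 26.2 kcal/mol at ωB97M-V/def2-TZVP.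

Now the reaction energies, taken in the same order of levels. The step as drawn comes with a reaction energy that comes to -2.7 kcal/mol in electronic energy between the separate, relaxed molecules of the two sides at B3LYP-D3(BJ)/def2-SVP in the gas phase. The single point on the shared basis set gives a reaction energy that comes to -2.3 kcal/mol in electronic energy between the separate, relaxed molecules of the two sides at B3LYP/def2-SVP//B3LYP-D3(BJ)/def2-SVP in the gas phase. The remaining single point gives a reaction energy that comes to -3.9 kcal/mol in electronic energy between the separate, relaxed molecules of the two sides at ωB97M-V/def2-TZVP//B3LYP-D3(BJ)/def2-SVP in the gas phase.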